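`CC(=O)/[CH:6]=[N+:7](/C)[O-:1].COC(=O)O[CH:2]=[CH2:4]`

Notes to self on one saddle point and the several barriers it can be quoted with. Look at the two molecules first. C6 carries an acetyl group and one hydrogen and is double-bonded to N7. N7 carries a methyl group and O1, with the positive formal charge on N7 and the negative one on O1. In the other partner, C2 carries the methoxycarbonyloxy group and C4 is a plain methylene end. The reaction as drawn: `CC(=O)/[CH:6]=[N+:7](/C)[O-:1].COC(=O)O[CH:2]=[CH2:4]>>COC(=O)O[C@H:2]1[C@@H:6](C(C)=O)[N:7](C)[O:1][CH2:4]1`. As drawn, from left to right, this step is a 1,3-dipolar cycloaddition of a nitrone to an alkene.

Two bonds form, C6-C2 and O1-C4, and C2, C6, N7, O1 and C4 end up in a ring of five atoms. C6-N7 drops to a single bond, and so does C2-C4. The transition state in question is exo, with the acetyl carbonyl group s-trans to the reacting C6-N7 double bond.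

What needs pinning down: how high is the barrier of this saddle point, from which zero is it counted, and how far does the number move with the method and the medium?

The level is ωB97M-V/def2-TZVP//B3LYP-D3(BJ)/def2-SVP in the gas phase, the energies are given in electronic energy and a barrier is counted from the separated molecules, unless something else is named. The calculation gives a 14.1 kcal/mol barrier above the separated molecules, in electronic energy at ωB97M-V/def2-TZVP//B3LYP-D3(BJ)/def2-SVP in the gas phase.

The separated molecules are one zero. What is the climb from the second zero? Here the computed path shows a 21.8 kcal/mol barrier above the complex of the two partners, in electronic energy at ωB97M-V/def2-TZVP//B3LYP-D3(BJ)/def2-SVP in the gas phase. How far apart do the two zeros lie? Counted from the complex of the two partners the barrier in electronic energy at B3LYP-D3(BJ)/def2-SVP in the gas phase is 10.6 kcal/mol higher than counted from the separated molecules. One caution: in a basis of this size each partner borrows the other's basis functions once the two are close, which lowers the complex and the transition state by a few kcal/mol against the separated molecules (basis-set superposition).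

Next question: with the structures held fixed, what does each method make of the barrier? One set of structures, the saddle point and the minima on both sides as optimised at B3LYP-D3(BJ)/def2-SVP, gives a barrier in electronic energy above the separated molecules in the gas phase of 9.1 kcal/mol at B3LYP-D3(BJ)/def2-SVP, 19.3 kcal/mol at B3LYP/6-31G(d), 14.8 kcal/mol at M06-2X/def2-TZVP, 13.5 kcal/mol at PBE0-D3(BJ)/def2-TZVP and 14.1 kcal/mol at ωB97M-V/def2-TZVP. Shift by shift, going from B3LYP-D3(BJ)/def2-SVP to B3LYP/6-31G(d)//B3LYP-D3(BJ)/def2-SVP, in electronic energy in the gas phase, raises the barrier, counted from the separated molecules, by 10.2 kcal/mol. Next, going from B3LYP-D3(BJ)/def2-SVP to M06-2X/def2-TZVP//B3LYP-D3(BJ)/def2-SVP, in electronic energy in the gas phase, raises the barrier, counted from the separated molecules, by 5.7 kcal/mol. And going from B3LYP-D3(BJ)/def2-SVP to PBE0-D3(BJ)/def2-TZVP//B3LYP-D3(BJ)/def2-SVP, in electronic energy in the gas phase, raises the barrier, counted from the separated molecules, by 4.4 kcal/mol.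

Last, the medium. How much does a continuum solvent move the barrier? Going from the gas phase to a conductor-like polarizable continuum model of acetonitrile at B3LYP-D3(BJ)/def2-SVP, in electronic energy, raises the barrier, counted from the separated molecules, by 2.8 kcal/mol, and going from the gas phase to the SMD (solvation model based on density) continuum model of acetonitrile at B3LYP-D3(BJ)/def2-SVP, in electronic energy, raises the barrier, counted from the separated molecules, by 2.0 kcal/mol. Switching the solvent, going from the gas phase to a conductor-like polarizable continuum model of toluene at B3LYP-D3(BJ)/def2-SVP, in electronic energy, raises the barrier, counted from the separated molecules, by 1.6 kcal/mol, and going from the gas phase to the SMD (solvation model based on density) continuum model of toluene at B3LYP-D3(BJ)/def2-SVP, in electronic energy, raises the barrier, counted from the separated molecules, by 1.5 kcal/mol.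

Where does the step lead? The path ends in the ring `COC(=O)O[C@@H]1CON(C)[C@@H]1C(C)=O`. The path shows a reaction energy of -15.4 kcal/mol between the minima at the two ends of the path, in electronic energy at B3LYP-D3(BJ)/def2-SVP in the gas phase. The step ends with a reaction energy of -23.6 kcal/mol between the minima at the two ends of the path, in electronic energy at ωB97M-V/def2-TZVP//B3LYP-D3(BJ)/def2-SVP in the gas phase.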